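The reactant, `[CH2:8]=[CH:7]/[CH:2]=[CH:3]\[C@@H:9](C)OC(C)=O`, is a diene with an ester group on the carbon next to one end. C9 carries four groups: the hydrogen H9, a methyl group, the ester oxygen and the alkene carbon C3. C3 is joined to C2 by a double bond, drawn cis. C2 is joined to C7 by a single bond, and C7 is joined to the methylene carbon C8 by a double bond.

Both paths carry H9 from C9 to C8. The H9-C8 bond forms and the H9-C9 bond breaks. C9-C3 and C2-C7 each rise to a double bond, while C3-C2 and C7-C8 each drop to a single bond. Written out with labels, one path is `CC(=O)O[C@H:9](C)/[CH:3]=[CH:2]\[CH:7]=[CH2:8]>>CC(=O)O/[C:9](C)=[CH:3]/[CH:2]=[CH:7]\[CH3:8]` and the other is `CC(=O)O[C@H:9](C)/[CH:3]=[CH:2]\[CH:7]=[CH2:8]>>CC(=O)O/[C:9](C)=[CH:3]\[CH:2]=[CH:7]/[CH3:8]`. The two paths part in the geometry about the new C9-C3 double bond: the EZ-alkenes path leads to `C/C=C\C=C(/C)OC(C)=O`, the ZZ-alkenes path to `C/C=C\C=C(\C)OC(C)=O`.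

The forecaster reasoned that the two paths would differ in which group on C9 would point into the cyclic transition state. It thought that the inner group would end up on the same side of the new double bond as C2. The forecaster pictured the methyl group inside on the EZ-alkenes path and the ester oxygen inside on the ZZ-alkenes path. The forecaster argued that the inner position would be pinched and should suit the smaller group. It judged that a methyl group would take up more room there than an oxygen whose acetyl group could rotate away. It also thought that the oxygen lone pairs could interact with the developing pi system at C9 from that position. The forecaster expected that the ZZ-alkenes path would have the lower barrier, and that the gap would be small.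

Throughout, barriers are counted from the reactant at its lowest located minimum; unless something else is named they are given in electronic energy, in the gas phase, at ωB97M-V/def2-TZVP//B3LYP-D3(BJ)/def2-SVP. On the order of the two paths, the blind forecast that the ZZ-alkenes path would have the lower barrier does not hold: the barrier in electronic energy above the reactant at its lowest located minimum at ωB97M-V/def2-TZVP//B3LYP-D3(BJ)/def2-SVP in the gas phase on the EZ-alkenes path, 39.0 kcal/mol, is lower than that on the ZZ-alkenes path, 40.8 kcal/mol. The blind forecast of 1.5 kcal/mol for the gap by which the ZZ-alkenes path would lie below the other, both barriers taken in electronic energy above the reactant at its lowest located minimum at ωB97M-V/def2-TZVP//B3LYP-D3(BJ)/def2-SVP in the gas phase, came out 3.3 kcal/mol too large.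

What do the two saddle points look like? Here by bond order is meant the Wiberg bond order in the IAO basis, by charge the IAO charge, at B3LYP-D3(BJ)/def2-SVP. The transition state is central in both paths. Following the migrating hydrogen between its two carbons, at the EZ-alkenes transition state, H9-C9 and H9-C8 are about equally far along. On the other side of the fork, H9-C9 and H9-C8 are about equally far along at the ZZ-alkenes transition state.

The EZ-alkenes path is favoured over the ZZ-alkenes path, of the paths computed, and the barrier in electronic energy above the reactant at its lowest located minimum at ωB97M-V/def2-TZVP//B3LYP-D3(BJ)/def2-SVP in the gas phase of the EZ-alkenes path lies 1.8 kcal/mol below that of the ZZ-alkenes path. What sets the two saddle points apart in bond change and charge? The two paths are about the same in the mean share of their change in bond order that the two forming and breaking bonds have made, the charge on H9, the charge on C9, the charge on C8 and the synchronicity, all at the transition state.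

Each path also ends in its own product. The calculation gives a reaction energy on the EZ-alkenes path of -1.8 kcal/mol in electronic energy between the separate, relaxed molecules of the two sides at ωB97M-V/def2-TZVP//B3LYP-D3(BJ)/def2-SVP in the gas phase. Beside it stands a reaction energy on the ZZ-alkenes path of -2.8 kcal/mol in electronic energy between the separate, relaxed molecules of the two sides at ωB97M-V/def2-TZVP//B3LYP-D3(BJ)/def2-SVP in the gas phase. The two transition states can be set side by side once more: the barrier in electronic energy above the reactant at its lowest located minimum at B3LYP-D3(BJ)/def2-SVP in the gas phase on the ZZ-alkenes path, 36.1 kcal/mol, is higher than that on the EZ-alkenes path, 34.9 kcal/mol.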